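On seeing `[H]/N=C(/C#N)CC(=C)OC` and its two products, the forecaster thought of a four-centre fragmentation. The reaction as drawn is `[H]/N=[C:9](/C#N)[CH2:5][C:3](=C)[O:1]C>>C=[C:3]=[CH2:5].[H]/N=[C:9](/C#N)[O:1]C`. The methoxy oxygen O1 is bonded to the enol-ether carbon C3, which is joined through the methylene carbon C5 to the imine carbon C9, the atom that also bears the cyano group. In the step the C9-O1 bond forms, the C5-C9 bond breaks and the C3-O1 bond breaks. The fragments are propadiene, `C=[C:3]=[CH2:5]`, and `[H]/N=[C:9](/C#N)[O:1]C`, in which the methoxy group stands on C9. The reacting atoms C3, C5, C9 and O1 form a ring of four atoms at the transition state.

The forecaster reasoned that a cyclic shift of an alkoxy group coupled to a cleavage of this kind would be unfriendly in orbital terms and would demand a great deal of energy. It reasoned that the imine nitrogen and the cyano group should make C9 electrophilic, so that the oxygen could begin to bond there while the link to C5 was still fairly intact. That feature was expected to soften the demand somewhat. The forecaster judged that the product side should lie above the reactant, since the cumulene would be costly and the new imidate would not compensate for it. From an unfavourable energy balance and an unfriendly ring the forecaster inferred a high barrier, and it expected a transition state shifted toward the products. The forecaster pictured the bond from C3 to O1 as already well stretched there, and it expected the new bond from C9 to O1 to be comparatively far advanced.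

The geometry comes before the energies. At the start of the path the optimised structure has a C3-O1 distance of 1.36 Å at the reactant end of the path and a C5-C9 distance of 1.52 Å. At the saddle point, which is characterised by a single imaginary frequency of 662i cm-1, the forming bond appears with a C9-O1 distance of 1.56 Å at the transition state. The forecast of 1.85 Å for C9-O1 came out 0.29 Å too long. For reference, the imidate ends with a C9-O1 distance of 1.35 Å at the product end of the path. The bond between the oxygen and the enol-ether carbon is found with a C3-O1 distance of 1.78 Å at the transition state. On this second length, the forecast of 2.05 Å for C3-O1 came out 0.27 Å too long. The third bond of the ring shows a C5-C9 distance of 2.07 Å.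

How the motion across the saddle point is shared among these bonds can be read from the imaginary mode: of the stretching of the three forming and breaking bonds in the imaginary mode, C3-O1 makes up 51%, and of the stretching of the three forming and breaking bonds in the imaginary mode, C5-C9 makes up 32%.

A convention is needed for what comes next: the bond orders are of Wiberg's kind, in the IAO basis and the charges are IAO charges, at B3LYP-D3(BJ)/def2-SVP. In these terms C9-O1 has made 66% of its change in bond order at the transition state, C5-C9 has made 59% of its change in bond order and C3-O1 has made 56% of its change in bond order. The bond that stays in the propadiene fragment is described by a C5-C3 bond order of 1.32. As a summary figure, on average the three forming and breaking bonds stand at 61% of their change in bond order. The computed path adds that along the path the bonds change in one stage. Regarding the position of the saddle point, the blind forecast that the transition state would be late holds: this is a late transition state.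

The charges of two ring atoms may be set side by side. The calculation assigns C5 with a charge of -0.27 e at the reactant end of the path and C5 with a charge of -0.42 e at the transition state. For the imine carbon the corresponding pair is C9 with a charge of 0.16 e at the reactant end of the path and C9 with a charge of 0.28 e at the transition state.

There remain the energies, for which the level is ωB97M-V/def2-TZVP//B3LYP-D3(BJ)/def2-SVP in the gas phase and the energies are given in electronic energy, unless something else is named; a barrier is counted from the minimum at the reactant end of the path. The balance of the step is a 31.1 kcal/mol reaction energy in electronic energy between the minima at the two ends of the path at ωB97M-V/def2-TZVP//B3LYP-D3(BJ)/def2-SVP in the gas phase. The climb to the four-membered saddle point corresponds to a barrier in electronic energy above the minimum at the reactant end of the path at ωB97M-V/def2-TZVP//B3LYP-D3(BJ)/def2-SVP in the gas phase that comes to 91.2 kcal/mol. The blind forecast of 48.0 kcal/mol for the barrier in electronic energy above the minimum at the reactant end of the path at ωB97M-V/def2-TZVP//B3LYP-D3(BJ)/def2-SVP in the gas phase came out 43.2 kcal/mol too low.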